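In the alkene `CC[C:2](C)=[CH2:6]`, C2 bears a methyl group and an ethyl group, the ethyl group being attached through its methylene carbon. Its double-bond neighbour C6 is a methylene end with two hydrogens and no other group, and no hydrogen stands on C2. In diazomethane, `[CH2:7]=[N+:5]=[N-:4]`, C7 is likewise a methylene end, with two hydrogens and no other group. C7 is doubly bonded to the central nitrogen N5, which carries the formal positive charge. N5 is doubly bonded in turn to the terminal nitrogen N4, which carries the formal negative charge and bears no substituent. Of the four atoms that gain a new bond, C2 alone carries carbon substituents.

The reaction as drawn is `[CH2:7]=[N+:5]=[N-:4].CC[C:2](C)=[CH2:6]>>CC[C@:2]1(C)[N:4]=[N:5][CH2:7][CH2:6]1`. The two molecules are joined at both ends of each reacting unit: C7-C6 forms between the two methylene carbons, and N4-C2 forms between the terminal nitrogen and the substituted carbon. In the same step, C7-N5 drops to a single bond and C6-C2 drops to a single bond. Neither molecule loses an atom, and every hydrogen stays on the carbon that bears it in the drawing.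

The product is `CC[C@:2]1(C)[N:4]=[N:5][CH2:7][CH2:6]1`, a neutral compound with no formal charges. Its ring has five members: three carbons and two adjacent nitrogens joined by a double bond. Going round the ring, one passes C2, N4, N5, C7 and C6, and returns to C2. The methyl and ethyl groups both remain on C2, which now bears four different groups, these two along with N4 and C6, and is drawn as a stereocentre. C6 and C7 end up as neighbouring ring methylene groups, each with its two hydrogens, and C7 is the ring carbon attached to N5.

This reaction's class has a card, which rests on 55 reactions of our own computing; each is, as drawn, a 1,3-dipolar cycloaddition of a diazo compound to an alkene, and has a path that joins its two ends; all of them are computed here along the path that bonds the substituted carbon of the alkene to the nitrogen end of the dipole, pair a diazo compound with a 1,1-disubstituted alkene, and vary in the group on the diazo carbon and in the second group on the carbon that bears a methyl group. The level is ωB97M-V/def2-TZVP//B3LYP-D3(BJ)/def2-SVP in the gas phase, the energies are electronic, and a barrier counts from the separated molecules. On the card the middle eight tenths of the barriers run from 11.4 kcal/mol to 22.4 kcal/mol, around a median of 16.9 kcal/mol. How far such an estimate carries, the members show: left out in turn and given the median of the others, they are missed by 3.8 kcal/mol on the mean; for 31% of them the estimate lies within two kcal/mol. This reaction's own estimate, made without it, is 16.7 kcal/mol. The calculation gives a barrier of 18.2 kcal/mol. That lies inside the span of the card's middle eight tenths. The estimate missed by 1.5 kcal/mol, too low; that is smaller than the card's mean error of 3.8 kcal/mol. At the saddle point, C7-C6: between 2.11 Å and 2.24 Å in eight of ten of the card's reactions, 2.19 Å by the card's estimate, 2.25 Å in the calculation; N4-C2: between 2.21 Å and 2.47 Å in eight of ten of the card's reactions, 2.33 Å by the card's estimate, 2.32 Å in the calculation. As judged by how far its bonds have changed, the saddle point is early.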